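On seeing `C[c:9]1ocn[cH:2]1` and `C[C@H:9]1OC=[N+]=[C-:2]1`, the forecaster thought of a hydrogen hopping between two neighbouring ring carbons. H2 sits on C2, the ring carbon bonded to nitrogen. It ends on C9, the ring carbon that carries the methyl group and is bonded to the ring oxygen. The C2-H2 bond breaks and the C9-H2 bond forms, and the three reacting atoms make a ring of three at the transition state.

What would the product cost? The forecaster reasoned that the five-membered ring would give up the stabilization of its cyclic conjugation. It reasoned that C9 would become a tetrahedral carbon and that C2 would be left with a lone pair. The forecaster held that only the neighbouring nitrogen could take up the negative charge building at C2. To the forecaster such a product should lie high above the starting ring.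

Where on the path would the saddle point then lie? The forecaster concluded that the transition state should look like the product side of the path.

How high would the barrier be? The forecaster judged that the methyl group and the ring oxygen would do nothing to help the hydrogen arrive at C9. It reasoned that a shift of hydrogen between adjacent carbons in a closed-shell molecule would be disfavoured by its orbital topology (a mistaken rule, since such shifts are allowed in carbocations and singlet carbenes) and that it would have to pass through a tight three-centre arrangement. The barrier was therefore expected to be very high, above the cost of the product itself.

What would the bridge look like? The forecaster pictured H2 held between the two carbons in a roughly even way, but expected the bridge to be shifted toward C9. The breaking bond should then be stretched further than the forming bond would still have to contract.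

Now the geometry from the calculation. In the starting ring the calculation gives C2-H2 measuring 1.09 Å at the reactant end of the path, and in the product it gives C9-H2 measuring 1.10 Å at the product end of the path. At the saddle point it gives C9-H2 at 1.25 Å and C2-H2 at 1.41 Å at the transition state. The motion across the saddle point belongs to a single imaginary frequency of 926i cm-1, and within that motion C2-H2 makes up 70% of the stretching of the two forming and breaking bonds in the imaginary mode.

How far have the bonds changed there? A convention comes in at this point: charges are IAO charges and bond orders are Wiberg bond orders in the IAO basis, at B3LYP-D3(BJ)/def2-SVP. The calculation gives a C9-H2 bond order of 0.54 at the transition state and a C2-H2 bond order of 0.35. Counted as progress, the two forming and breaking bonds have made 62% of their change in bond order on average. On the two bonds against each other, C2-H2 and C9-H2 are about equally far along at the transition state, and along the path the bonds change in one stage. The bond between the two carbons takes part too, with a C9-C2 bond order of 1.28 at the transition state.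

Where does the charge go? On the carbon that gives up the hydrogen the calculation finds -0.11 e on C2 at the reactant end of the path and then -0.21 e on C2 at the transition state. The migrating hydrogen carries 0.15 e on H2 at the reactant end of the path and then 0.23 e on H2 at the transition state.

What does the step cost? For the energies, what follows is electronic energy at ωB97M-V/def2-TZVP on geometries from B3LYP-D3(BJ)/def2-SVP in the gas phase wherever nothing else is named, with each barrier counted from the minimum at the reactant end of the path. The calculation gives a barrier of 75.5 kcal/mol in electronic energy above the minimum at the reactant end of the path at ωB97M-V/def2-TZVP//B3LYP-D3(BJ)/def2-SVP in the gas phase. For the step as a whole it gives a reaction energy of 65.4 kcal/mol in electronic energy between the minima at the two ends of the path at ωB97M-V/def2-TZVP//B3LYP-D3(BJ)/def2-SVP in the gas phase.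

The verdicts come guess by guess. On the position of the saddle point: the blind forecast that the transition state would be late holds: the saddle point is late. On the forming bond: the blind forecast of 1.28 Å for C9-H2 at the transition state came out 0.03 Å too long, which counts as a hit. On the breaking bond: the forecast of 1.33 Å for C2-H2 came out 0.08 Å too short, which counts as a hit. On the height of the climb: the blind forecast of 78.0 kcal/mol for the barrier in electronic energy above the minimum at the reactant end of the path at ωB97M-V/def2-TZVP//B3LYP-D3(BJ)/def2-SVP in the gas phase came out 2.5 kcal/mol too high.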